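`C[C:5](C)=[CH2:2].FC(F)(F)[C:1](=[O:7])[O:8][OH:3]>>C[C:5]1(C)[CH2:2][O:3]1.FC(F)(F)[C:1]([OH:7])=[O:8]`

`C[C:5](C#N)=[CH2:2].FC(F)(F)[C:1](=[O:7])[O:8][OH:3]>>C[C@@:5]1(C#N)[CH2:2][O:3]1.FC(F)(F)[C:1]([OH:7])=[O:8]`

One class holds both reactions shown: taken from left to right as drawn, either one is an epoxidation of an alkene by a peracid (the Prilezhaev reaction).

Both reactions share one peracid: on the left-hand side of the methyl member and of the cyano member alike it carries a trifluoromethyl group on C1, with O7 and O8 bonded to C1, O3 bonded to O8, and H3 bonded to O3. Beside it stands an alkene with a methylene end, C2, joined to C5, and C5 carries a methyl group in both members. The right-hand side of each reaction holds an epoxide, a three-membered ring of C2, C5 and O3, and a carboxylic acid with the former H3 on O7. Three new bonds appear on the right-hand side: C2-O3, C5-O3 and H3-O7. Two bonds are lost: O3-O8 and O3-H3. C2-C5 and C1-O7 each drop to a single bond, and O8-C1 rises to a double bond. The one group that is changed stands on C5: a second methyl group in the methyl member, a cyano group in the cyano member. On both sides of each reaction that group is bonded directly to C5, an atom whose bonds change, and none of the group's own bonds forms or breaks.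

Neither the level nor the medium changes: each number is a reaction energy at B3LYP-D3(BJ)/def2-SVP in the gas phase; the four numbers rest on the structures optimised at B3LYP-D3(BJ)/def2-SVP, on which the harmonic frequencies are computed at the same level; lower means further towards the negative; at 1.0 kcal/mol or less apart, two reaction energies are too close to call; a reaction energy is, for both members, the difference between the separate, relaxed molecules of the two sides, left-hand side subtracted from right-hand side; a molecule's zero-point-corrected energy takes in, beside the electronic energy, the energy that its harmonic vibrations keep at absolute zero. Taken in electronic energy, the reaction energy is -52.6 kcal/mol in the methyl member's case and -47.2 kcal/mol in the cyano member's; the difference comes to 5.4 kcal/mol, and the lower value belongs to the methyl member. The methyl member's reaction energy in the zero-point-corrected energy amounts to -51.1 kcal/mol, the cyano member's to -45.9 kcal/mol: the methyl member is lower in reaction energy by 5.2 kcal/mol. Run the cyano member's reaction forwards and the methyl member's backwards, on paper: the energy of that exchange is the cyano member's reaction energy less the methyl member's. Between electronic energy and the zero-point-corrected energy the shifts in reaction energy are +1.5 kcal/mol for the methyl member, +1.3 kcal/mol for the cyano member; that takes the difference from +5.4 kcal/mol to +5.2 kcal/mol: a change of 0.2 kcal/mol. For this class the count runs over 570 pairs, which draw on 412 reactions: a pair's difference changes by a median of 0.1 kcal/mol, against 1.5 kcal/mol for a reaction energy alone, both as sizes; in eight pairs out of ten the change is 0.2 kcal/mol or less; of 314 pairs with a lower member in electronic energy, that member is still the lower in the zero-point-corrected energy in 288, the other one in none, and the call is too close in 26; this pair is part of that count. Given a further pair from this class, the difference in the zero-point-corrected energy can be put equal to the one in electronic energy, a rule that is off by 0.2 kcal/mol or less eight times out of ten; the ranking is kept in 288 of 314 ranked pairs; the 0.1 kcal/mol of a difference compares with 1.5 kcal/mol for a reaction energy on its own: at least double; whether the harmonic treatment is right in itself, these counts do not say. For this pair the rule is off by 0.2 kcal/mol, a miss within the 0.2 kcal/mol that covers eight pairs in ten; the ranking is the same both times: the methyl member lies lower in electronic energy and in the zero-point-corrected energy.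

How often such an estimate holds was counted on some computed cases of the class; for further cases it may hold less often.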